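At the reactant end of the path stands an allylic imidate, and at that end the discussion has only the connectivity to go on. The step, with the reacting atoms labelled, is `FC(F)(F)c1ccc([C@@H:6]([CH:4]=[CH2:5])[O:7][C:8](C(Cl)(Cl)Cl)=[NH:2])cc1>>FC(F)(F)c1ccc(/[CH:6]=[CH:4]/[CH2:5][NH:2][C:8](C(Cl)(Cl)Cl)=[O:7])cc1`. As drawn, from left to right, this step is a [3,3]-sigmatropic rearrangement of an allylic imidate to an amide (the Overman type).

C6 carries one hydrogen, a benzene ring with the trifluoromethyl group in the para position, the vinyl group made up of C4 and C5, and O7. O7 links C6 to C8, and C8 bears the trichloromethyl group and a double bond to N2, which has one hydrogen. Read along the bonds, the reactant contains the open chain N2, C8, O7, C6, C4, C5: six atoms, with a double bond at each end. N2 and C5, the two ends of that chain, are unbonded in the reactant. In the product N2 is bonded to C5, and O7 is bonded to C8 alone. The drawing therefore calls for one new bond, N2-C5, and one broken bond, O7-C6. C8-O7 rises to a double bond and N2-C8 drops to a single bond; at the other end of the chain, C6-C4 rises to a double bond and C4-C5 drops to a single bond. What the structures leave open is where the transition state lies on the path, how high it stands, and in what order the two bonds change.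

Two conventions apply from here on. Unless something else is named, an energy here is an electronic energy at B3LYP-D3(BJ)/def2-SVP in the gas phase, and a barrier is counted from the minimum at the reactant end of the path. By bond order is meant the Wiberg bond order in the IAO basis, by charge the IAO charge.

Where on the path does the transition state lie? The transition state comes at 40% of the stretch of the path in which the bonds change. The bonds to read on this path are N2-C5 and O7-C6. In the calculation, 40% into the stretch of the path in which the bonds change, the electronic energy at B3LYP-D3(BJ)/def2-SVP in the gas phase stands at 26.2 kcal/mol above the minimum at the reactant end of the path; N2-C5 is 2.37 Å long (bond order 0.21), O7-C6 is 2.00 Å long (0.35). For the climb to the transition state, the calculation arrives at a barrier in electronic energy above the minimum at the reactant end of the path at B3LYP-D3(BJ)/def2-SVP in the gas phase that comes to 26.2 kcal/mol. Right beside it stands a barrier in electronic energy above the minimum at the reactant end of the path at ωB97M-V/def2-TZVP//B3LYP-D3(BJ)/def2-SVP in the gas phase that comes to 33.3 kcal/mol. In the optimised transition state the reacting atoms form a ring of six atoms, lying roughly as in the chair form of cyclohexane.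

How far have the forming and breaking bonds come at the transition state? The two forming and breaking bonds have made 41% of their change in bond order at the transition state, on average: by that measure (under 40% early, over 60% late) it is central; where it lies on the way, in per cent of the stretch, is another measure. At the transition state, O7-C6 is further along than N2-C5.

Do N2-C5 and O7-C6 change together, or one after the other? Along the path N2-C5 lags behind O7-C6. Along the same stretch, O7-C6 is half changed at 33% of the stretch of the path in which the bonds change, while N2-C5 is half changed at 62% of that stretch. The path runs in one stage.

Then N2-C5 and O7-C6 come up again. Along the computed path, 98% into the stretch of the path in which the bonds change, the electronic energy at B3LYP-D3(BJ)/def2-SVP in the gas phase stands at 0.2 kcal/mol below the minimum at the reactant end of the path; N2-C5 is 1.54 Å long (bond order 0.91), O7-C6 is 2.45 Å long (0.03). The point at 98% of that stretch is not the path's end: its energy stands 23.7 kcal/mol above the minimum at the product end of the path. The step as a whole comes with a reaction energy in electronic energy between the minima at the two ends of the path at B3LYP-D3(BJ)/def2-SVP in the gas phase that comes to -23.9 kcal/mol.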